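This case opens at the reactant end of the path, with the two molecules as drawn and every labelled atom in its place: `C[C:1]1=[CH:4][CH2:11][CH2:7][CH:3]=[C:6]1C=O.O=C1OC(=O)[CH:10]=[CH:13]1>>C[c:1]1[cH:4][cH:11][cH:7][cH:3][c:6]1C=O.O=C1OC(=O)[CH2:10][CH2:13]1`. The step drawn here, read from left to right, is a transfer of two hydrogens from a dihydroarene to an alkene, drawn as one step.

The left-hand molecule, `C[C:1]1=[CH:4][CH2:11][CH2:7][CH:3]=[C:6]1C=O`, is a six-membered ring of carbon atoms. Its ring holds two double bonds, one between C1 and C4 and one between C3 and C6. C1 bears a methyl group and C6 a formyl group. The two remaining ring atoms, C11 and C7, are neighbours, and each carries one named hydrogen, H11 on C11 and H7 on C7. The second molecule, `O=C1[CH:13]=[CH:10]C(=O)O1`, is a five-membered ring of four carbons and one oxygen, with two carbonyl groups. Its double bond joins C10 and C13.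

Reading across the arrow, H11 moves from C11 to C13, and H7 moves from C7 to C10. H11-C13 and H7-C10 form. H11-C11 and C7-H7 break. C13-C10 drops to a single bond. On the right-hand side stand `Cc1ccccc1C=O` and `O=C1CCC(=O)O1`.

The energies along the path come from the calculation. Unless something else is named, barriers are counted from the complex of the two partners and given in electronic energy, in the gas phase, at B3LYP-D3(BJ)/def2-SVP. For the bonds, the bond orders are of Wiberg's kind, in the IAO basis and the charges are IAO charges.

The atoms to look at are C13 and C10 on the one side, C11 and C7 on the other. 6% of the way along the stretch of the path in which the bonds change, the electronic energy at B3LYP-D3(BJ)/def2-SVP in the gas phase lies 11.4 kcal/mol above the complex of the two partners; H11-C13 measures 1.96 Å (bond order 0.05), H7-C10 measures 1.96 Å (0.05), H11-C11 measures 1.11 Å (0.88), C7-H7 measures 1.11 Å (0.87).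

Where does the transition state lie on this stretch? The transition state lies at 50% of the stretch of the path in which the bonds change. The calculation puts the climb to that saddle point at a barrier of 24.9 kcal/mol in electronic energy above the complex of the two partners at B3LYP-D3(BJ)/def2-SVP in the gas phase. Beside it stands a barrier of 33.9 kcal/mol in electronic energy above the complex of the two partners at ωB97M-V/def2-TZVP//B3LYP-D3(BJ)/def2-SVP in the gas phase.

How far have the bond changes come at the saddle point? Judged by how far the bond changes have come at the transition state, 40% on average (under 40% early, over 60% late), the transition state is central; the per cent of the stretch says where it lies on the way, which is another measure.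

Do H11-C13 and H7-C10 change together or one after the other, and how do H11-C11 and C7-H7 behave? Along the path H11-C13 and H7-C10 change together, and along the path H11-C11 and C7-H7 change together.

Back at C13 and C10, and at C11 and C7, the same four bonds are the ones to look at. 76% of the way along the stretch of the path in which the bonds change, the electronic energy at B3LYP-D3(BJ)/def2-SVP in the gas phase lies 4.8 kcal/mol below the complex of the two partners; H11-C13 measures 1.11 Å (bond order 0.80), H7-C10 measures 1.11 Å (0.80), H11-C11 measures 1.69 Å (0.11), C7-H7 measures 1.70 Å (0.11). The path goes on beyond the point at 76% of that stretch: the energy there is still 36.1 kcal/mol above the minimum at the product end of the path. The calculation finds a -40.9 kcal/mol reaction energy in electronic energy between the minima at the two ends of the path at B3LYP-D3(BJ)/def2-SVP in the gas phase.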